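`CS[C:3]([CH2:1][CH2:8][CH:2]=[CH2:6])=[CH2:9]`

Let us put the bonds on the board. C6-C9 forms and C8-C1 breaks; those are the two sigma changes. Around them, C2-C8 rises to a double bond and C1-C3 rises to a double bond, while C6-C2 drops to a single bond and C3-C9 drops to a single bond. Here is the whole thing with its labels: `CS[C:3]([CH2:1][CH2:8][CH:2]=[CH2:6])=[CH2:9]>>CS[C:3](=[CH2:1])[CH2:9][CH2:6][CH:2]=[CH2:8]`.

We read the skeleton off the drawing. C3 carries the methylthio group and is double-bonded to the methylene C9. From C3 the chain runs through C1 and C8 to C2, and C2 is double-bonded to the terminal methylene C6. So the two ends, C6 and C9, are the outer carbons of two alkenes that are tied by the C1 and C8 methylenes. Joining them closes a ring of six reacting atoms: C9, C3, C1, C8, C2, C6. The calculation finds that ring in a boat shape at the transition state. We also notice that the product, written plainly as `C=CCCC(=C)SC`, is the same compound as the reactant; only the labels have moved round.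

What do we want to know? How high is the barrier? Where along the bond changes does the transition state lie? Does the path run in one stage or does something sit in between? And where do the two sigma bonds stand near each end of the stretch in which they change?

Two conventions go up in the corner of the board. For the bonds, the bond orders are of Wiberg's kind, in the IAO basis. For the energies, what follows is electronic energy at B3LYP-D3(BJ)/def2-SVP in the gas phase wherever nothing else is named, with each barrier counted from the minimum at the reactant end of the path.

We begin at the reactant end and look at the two sigma distances, the gap between the methylene ends and the link between the two chain methylenes. The calculation gives that at 4% of the stretch of the path in which the bonds change the electronic energy at B3LYP-D3(BJ)/def2-SVP in the gas phase is 17.4 kcal/mol above the minimum at the reactant end of the path, with C6-C9 at 2.60 Å (bond order 0.05), C8-C1 at 1.63 Å (0.92).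

Next we ask about the top. As the calculation places it, the transition state comes at 49% of the stretch of the path in which the bonds change. In terms of progress, judged by how far the bond changes have come, the transition state is central. For the height, the calculation gives a barrier of 37.1 kcal/mol in electronic energy above the minimum at the reactant end of the path at B3LYP-D3(BJ)/def2-SVP in the gas phase. Right beside it we write the single-point value on the same geometry, a barrier of 43.1 kcal/mol in electronic energy above the minimum at the reactant end of the path at ωB97M-V/def2-TZVP//B3LYP-D3(BJ)/def2-SVP in the gas phase.

Is there any intermediate on the way? According to the calculation, the path has a single stage.

For each sigma bond we can also mark its own midpoint on the board. In the calculation, C8-C1 reaches half of its change at 48% of the stretch of the path in which the bonds change, and C6-C9 reaches half of its change at 53% of that stretch.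

Now we walk on to the product end and look at the same two distances again, this time with the new link between the former methylene ends and the gap between the former chain methylenes. There the calculation gives that at 99% of the stretch of the path in which the bonds change the electronic energy at B3LYP-D3(BJ)/def2-SVP in the gas phase is 14.0 kcal/mol above the minimum at the reactant end of the path, with C6-C9 at 1.62 Å (bond order 0.93), C8-C1 at 2.62 Å (0.05).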